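The question is what "the barrier" of the step `C[C:9]1=[N+:6]([O-:4])CCC1.COC(=O)OC[C:2]#[CH:8]>>COC(=O)OC[C:2]1=[CH:8][O:4][N:6]2CCC[C@:9]21C` means.

Two bonds have to be made, C9-C2 and O4-C8. C9-N6 drops to a single bond, and C2-C8, a triple bond in `[CH:8]#[C:2]COC(=O)OC`, is drawn as a double bond in the product. In `C[C:9]1=[N+:6]([O-:4])CCC1` the ring carbon C9 carries a methyl group and is doubly bonded to the positively charged N6, which holds the negatively charged O4. In the partner, C8 is the terminal carbon, and C2 bears the methylene group that leads to the methyl carbonate group. Once C9-C2 and O4-C8 exist, C2, C8, O4, N6 and C9 make up a new five-membered ring, fused to the old ring at N6 and C9. The step drawn here, read from left to right, is a 1,3-dipolar cycloaddition of a nitrone to an alkyne.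

One saddle point lies between these two ends, and several numbers can be quoted for it. Which kind of energy does a number carry? From which zero is it counted? How far apart do the values lie?

To fix a reference, unless something else is named, an energy here is an electronic energy at ωB97M-V/def2-TZVP on geometries from B3LYP-D3(BJ)/def2-SVP in the gas phase and a barrier is counted from the separated molecules. For the bare electronic energy the calculation gives a barrier that comes to 10.7 kcal/mol above the separated molecules, in electronic energy at ωB97M-V/def2-TZVP//B3LYP-D3(BJ)/def2-SVP in the gas phase. The saddle point and the separated molecules stay in place for now, and the kind of energy changes. Taking in the zero-point energy, the climb comes out as a barrier that comes to 12.3 kcal/mol above the separated molecules, in electronic energy with zero-point energy at ωB97M-V/def2-TZVP//B3LYP-D3(BJ)/def2-SVP in the gas phase. Enthalpy has a barrier that comes to 11.5 kcal/mol above the separated molecules, in enthalpy at ωB97M-V/def2-TZVP//B3LYP-D3(BJ)/def2-SVP in the gas phase. The harmonic free energy has a barrier that comes to 26.3 kcal/mol above the separated molecules, in free energy (harmonic, 1 atm) at ωB97M-V/def2-TZVP//B3LYP-D3(BJ)/def2-SVP in the gas phase. The treatment of the low modes then leaves a barrier that comes to 26.8 kcal/mol above the separated molecules, in free energy (low modes after Grimme, 1 atm) at ωB97M-V/def2-TZVP//B3LYP-D3(BJ)/def2-SVP in the gas phase.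

The standard state of a free energy for dissolved molecules is the fixed reference concentration of each species at which that free energy is stated, in place of a fixed pressure. On that footing the harmonic treatment has a barrier that comes to 24.4 kcal/mol above the separated molecules, in free energy (harmonic, 1 M) at ωB97M-V/def2-TZVP//B3LYP-D3(BJ)/def2-SVP in the gas phase. The low-mode treatment on the same footing has a barrier that comes to 24.9 kcal/mol above the separated molecules, in free energy (low modes after Grimme, 1 M) at ωB97M-V/def2-TZVP//B3LYP-D3(BJ)/def2-SVP in the gas phase.

Where else can the count start? The two partners form a complex at the reactant end of the path, and that minimum is a zero of its own. Counted from there, the calculation finds a barrier that comes to 21.0 kcal/mol above the complex of the two partners, in electronic energy at ωB97M-V/def2-TZVP//B3LYP-D3(BJ)/def2-SVP in the gas phase. The low-mode treatment from the same complex has a barrier that comes to 23.1 kcal/mol above the complex of the two partners, in free energy (low modes after Grimme, 1 atm) at ωB97M-V/def2-TZVP//B3LYP-D3(BJ)/def2-SVP in the gas phase. Its counterpart on the concentration footing has a barrier that comes to 23.1 kcal/mol above the complex of the two partners, in free energy (low modes after Grimme, 1 M) at ωB97M-V/def2-TZVP//B3LYP-D3(BJ)/def2-SVP in the gas phase.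

How far apart do the two zeros lie? Counted from the complex of the two partners the barrier in electronic energy at B3LYP-D3(BJ)/def2-SVP in the gas phase is 13.2 kcal/mol higher than counted from the separated molecules. Keep basis-set superposition in mind: with a double-zeta basis, partners that sit close use each other's basis functions, so the complex and the saddle point both come out a few kcal/mol too low relative to the separated molecules.

Beyond the saddle point the path runs on to `COC(=O)OCC1=CON2CCC[C@@]12C`, with the new ring closed.

The path shows a -35.8 kcal/mol reaction energy between the minima at the two ends of the path, in electronic energy at B3LYP-D3(BJ)/def2-SVP in the gas phase.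

The step shows a -39.1 kcal/mol reaction energy between the minima at the two ends of the path, in electronic energy at ωB97M-V/def2-TZVP//B3LYP-D3(BJ)/def2-SVP in the gas phase.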